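In `[N-:2]=[N+:3]=[O:7].C[Si](C)(C)OC[C:5]#[CH:8]>>C[Si](C)(C)OC[c:5]1[o:7][n:3][n:2][cH:8]1`, the groups at the reacting atoms can be read directly from the drawing: on the alkyne `[CH:8]#[C:5]CO[Si](C)(C)C`, C5 carries a methylene group bearing a trimethylsilyloxy group, and C8 carries one hydrogen. The step drawn here, read from left to right, is a 1,3-dipolar cycloaddition of nitrous oxide to an alkyne. Nitrous oxide, `[N-:2]=[N+:3]=[O:7]`, is an open chain of three atoms, with N2 and O7 at its ends and N3 at its centre; neither end bears a substituent. The product, `C[Si](C)(C)OC[c:5]1[cH:8][n:2][n:3][o:7]1`, is a five-membered ring of one oxygen, two nitrogens and two carbons, with the trimethylsilyloxymethyl side chain on one ring carbon. Two bonds are new on the product side: O7-C5 and N2-C8. The oxygen end of nitrous oxide is bonded to the carbon that carries the side chain, and the nitrogen end to the carbon that carries hydrogen. The ring runs C5, O7, N3, N2, C8. No pair of bonded atoms is separated in the drawing. The triple bond between C5 and C8 is gone, and that pair is now joined by a ring bond. O7-N3 and N3-N2 are ring bonds as well, and the drawn product carries neither of the formal charges that N2 and N3 carry in nitrous oxide.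

One set of geometries, optimised at B3LYP-D3(BJ)/def2-SVP, serves both levels; a reaction energy is the difference between the separate, relaxed molecules of the two sides; the energies are electronic, in the gas phase. This step's reaction energy is -43.5 kcal/mol at B3LYP/def2-SVP and -47.2 kcal/mol at B3LYP-D3(BJ)/def2-SVP: a shift of -3.7 kcal/mol. Within the class, over 119 counted steps, the shift has a median of -4.3 kcal/mol, eight of ten from -6.0 kcal/mol to -3.9 kcal/mol; this step is among those counted and lies over that span. For a further step in this class, take 4.3 kcal/mol off the value at B3LYP/def2-SVP, and the result estimates that step's reaction energy at B3LYP-D3(BJ)/def2-SVP; 1.7 kcal/mol is the margin (how far that span reaches from its median); what the margin covers is the shift's spread among the counted steps, not the error of either level. On this step: -43.5 kcal/mol less 4.3 kcal/mol gives -47.8 kcal/mol; the calculation at B3LYP-D3(BJ)/def2-SVP has -47.2 kcal/mol; the two values lie 0.6 kcal/mol apart, inside the margin; the rule aside, 3.7 kcal/mol separates the value at B3LYP/def2-SVP from the value at B3LYP-D3(BJ)/def2-SVP; a step beyond the span's end nearer the median can still lie inside the margin, which is the span's longer side.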